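The (trimethylsilyl)methyl member is `C[Si](C)(C)C[n:3]1[n:9][c:7](C)[o:6][c:5]1=O>>C[Si](C)(C)C[N-:3][N+:9]#[C:7]C.O=[C:5]=[O:6]`, and the 3-nitrophenyl member is `C[c:7]1[n:9][n:3](-c2cccc([N+](=O)[O-])c2)[c:5](=O)[o:6]1>>C[C:7]#[N+:9][N-:3]c1cccc([N+](=O)[O-])c1.O=[C:5]=[O:6]`. The pair shown is made of two reactions of a single class: each time, from left to right as drawn, a loss of carbon dioxide from a 1,3,4-oxadiazol-2(3H)-one to a nitrile imine.

One group separates the two members: N3 carries a (trimethylsilyl)methyl group in the (trimethylsilyl)methyl member and a 3-nitrophenyl group in the 3-nitrophenyl member. On the left of each arrow stands a single molecule, a five-membered ring. Going round that ring, the atoms run N3, C5, O6, C7, N9 and back to N3; C5 is the carbonyl carbon. On the right stand two molecules. One is carbon dioxide, built from C5, O6 and the carbonyl oxygen. The other is an open chain with C7, N9 and N3 in a row, a positive charge on N9 and a negative charge on N3. Two ring bonds are gone in both reactions: C7-O6 breaks and N3-C5 breaks. C7-N9 rises to a triple bond, and C5-O6 rises to a double bond.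

The changed group sits directly on N3, one of the atoms whose bonds change, on both sides of the arrow. In the (trimethylsilyl)methyl member a methylene carbon is attached to N3, and the silicon is bonded to that methylene carbon, two bonds from N3. In the 3-nitrophenyl member a carbon of the benzene ring is attached to N3, and the nitro group stands on the ring position meta to that carbon.

Neither the kind of energy nor the medium changes: each number is an electronic reaction energy in the gas phase; structures are not part of the comparison: reactants and products are those optimised at B3LYP-D3(BJ)/def2-SVP for both levels; a difference of 1.0 kcal/mol or less is too close to call; above that, the lower reaction energy is the more negative or less positive one; one definition serves both members: right-hand side less left-hand side, taken between the separate, relaxed molecules of the two sides. Taken at B3LYP-D3(BJ)/def2-SVP, the reaction energy is 50.4 kcal/mol in the (trimethylsilyl)methyl member's case and 42.7 kcal/mol in the 3-nitrophenyl member's; the two differ by 7.7 kcal/mol, with the 3-nitrophenyl member the lower. The reaction energies at ωB97M-V/def2-TZVP are 54.5 kcal/mol (the (trimethylsilyl)methyl member) and 46.6 kcal/mol (the 3-nitrophenyl member), so that the 3-nitrophenyl member lies 7.9 kcal/mol lower. On paper, the 3-nitrophenyl member's reaction forwards and the (trimethylsilyl)methyl member's backwards add up to an exchange, whose energy is the 3-nitrophenyl member's reaction energy less the (trimethylsilyl)methyl member's. As the level changes, the (trimethylsilyl)methyl member's reaction energy shifts by +4.1 kcal/mol, the 3-nitrophenyl member's by +3.9 kcal/mol; that takes the difference from -7.7 kcal/mol to -7.9 kcal/mol: a change of 0.2 kcal/mol. Within the class (86 counted pairs from 41 reactions), signs aside, the median is 4.2 kcal/mol for a reaction energy's shift and 0.2 kcal/mol for a difference's change, and 0.6 kcal/mol bounds the change in eight pairs out of ten; 49 pairs can be ranked at B3LYP-D3(BJ)/def2-SVP, and at ωB97M-V/def2-TZVP the ranking is unchanged in 49, reversed in none and lost, as too close, in none; this pair was itself counted for the class. Looking ahead to the next pair of this class, carry the difference at B3LYP-D3(BJ)/def2-SVP over unchanged; eight times out of ten the difference at ωB97M-V/def2-TZVP lies within 0.6 kcal/mol of that; of the 49 ranked pairs the ranking survives in 49; a difference changes by 0.2 kcal/mol in the median, a reaction energy on its own shifts by 4.2 kcal/mol: at least twice as much; the counts compare one setting with the other and give no verdict on either level. For this pair the rule is off by 0.2 kcal/mol, a miss within the 0.6 kcal/mol that covers eight pairs in ten; the ranking is the same both times: the 3-nitrophenyl member lies lower at B3LYP-D3(BJ)/def2-SVP and at ωB97M-V/def2-TZVP.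

How often such an estimate holds was counted on some computed cases of the class; for further cases it may hold less often.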